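Start with what the drawing shows. In `CO/[CH:4]=[CH:8]/[CH:1]=[CH2:5]` a methoxy group sits on C4, one end of a four-carbon chain that runs C4, C8, C1, C5; the other end, C5, is a plain methylene. In `N#C[CH:3]=[CH2:6]` a cyano group sits on C3, and C6 is again a plain methylene. The product `CO[C@H:4]1[CH:8]=[CH:1][CH2:5][CH2:6][C@@H:3]1C#N` is a six-membered carbocycle in which the carbon with the methoxy group and the carbon with the cyano group are neighbours.

Which bonds must change to get there? C5-C6 forms and C4-C3 forms, so the two unsubstituted ends meet each other and the two substituted ends meet each other. C1-C8 rises to a double bond. C5-C1 drops to a single bond, C8-C4 drops to a single bond, and C6-C3 drops to a single bond. At the saddle point the reacting atoms form a ring of six atoms, and the approach is exo.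

A sceptic now asks what a barrier for this step is worth as a number. Counted from where, in which kind of energy, at which level? The convention has to stand before any value: barriers are counted from the separated molecules; unless something else is named they are given in electronic energy, in the gas phase, at B3LYP-D3(BJ)/def2-SVP. The saddle point and the minima on both sides were optimised at that level, and every other level named below is a single point on those same geometries.

How does the barrier answer when the level is exchanged? Take the nearest name to begin with, then the other two functionals' levels in turn. For the sister level of the geometry's own, in electronic energy in the gas phase, the change from B3LYP-D3(BJ)/def2-SVP to B3LYP/def2-SVP//B3LYP-D3(BJ)/def2-SVP raises the barrier, counted from the separated molecules, by 8.1 kcal/mol. What of a different level with a different basis set? Here in electronic energy in the gas phase, the change from B3LYP-D3(BJ)/def2-SVP to PBE0-D3(BJ)/def2-TZVP//B3LYP-D3(BJ)/def2-SVP moves the barrier, counted from the separated molecules, by 0.3 kcal/mol, which counts as about the same. Next comes a pair of levels that share one name and differ in basis set. For one of the pair, in electronic energy in the gas phase, the change from B3LYP-D3(BJ)/def2-SVP to ωB97X-D/def2-SVP//B3LYP-D3(BJ)/def2-SVP raises the barrier, counted from the separated molecules, by 3.9 kcal/mol. For its partner, in electronic energy in the gas phase, the change from B3LYP-D3(BJ)/def2-SVP to ωB97X-D/def2-TZVP//B3LYP-D3(BJ)/def2-SVP raises the barrier, counted from the separated molecules, by 6.8 kcal/mol.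

A shift says little to a reader who lacks the values it connects. How high, then, does this one saddle point stand at each level? In the same order of levels, on the geometries optimised at B3LYP-D3(BJ)/def2-SVP, the saddle point's and those of the minima on both sides, the barrier in electronic energy above the separated molecules in the gas phase comes to 9.6 kcal/mol at B3LYP-D3(BJ)/def2-SVP, 17.7 kcal/mol at B3LYP/def2-SVP, 9.9 kcal/mol at PBE0-D3(BJ)/def2-TZVP, 13.5 kcal/mol at ωB97X-D/def2-SVP and 16.4 kcal/mol at ωB97X-D/def2-TZVP.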